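`[CuH:3]<-1(<-[C]2N(C)C(=C(C)N2C)C)<-[CH:2](=[CH2:1]1)Cc1ccc(c(c1)OC)OCc1c(C)nc(c(C)n1)C`

Copper Cu3 carries the hydride H3 and the alkene C1-C2, the latter held side-on, in this step: `[CuH:3]<-1(<-[C]2N(C)C(=C(C)N2C)C)<-[CH:2](=[CH2:1]1)Cc1ccc(c(c1)OC)OCc1c(C)nc(c(C)n1)C>>[Cu:3](<-[C]1N(C(C)=C(N1C)C)C)[CH2:1][CH2:2]Cc1cc(OC)c(cc1)OCc1nc(c(nc1C)C)C`. At the start Cu3 carries a tetramethyl imidazolylidene carbene. The alkene carbon C1 bears only hydrogens, while C2 carries a methylene group that leads to an aromatic ring; that ring holds a methoxy group and an ether link to a methyl-substituted aromatic ring with nitrogens in it. What happens here is an insertion of an alkene into a copper-hydrogen bond that leaves copper on the end carbon. As the drawing has it, C2-H3 forms, and Cu3-H3 and Cu3-C2 break. The source of both geometries and energies is the neural network potential OrbMol v2; the potential was trained to reproduce ωB97M-V/def2-TZVPD, and geometries and energies carry a correction from a small network, which learned at that level from related steps but from none that leave copper on the end carbon. The drawing leaves several matters open. Which alkene carbon takes H3, and what settled that choice? The direction of addition was fixed by the drawing and not chosen by the calculation, and the direction that puts Cu3 on C2 is not told here. Does the hydride go to the alkene before any other group of the molecule? Whether the hydride would take another group of the molecule first was not examined. Which spin state was used? All three points were computed as singlets. How does the hydrogen travel between copper and carbon? Cu3-H3 goes from 1.58 Å in the first minimum to 1.63 Å at the transition state, and at the saddle point C2-H3 measures 1.61 Å. How firmly does copper keep C2 along the way? In the first minimum Cu3-C2 is 2.06 Å, at the transition state 2.05 Å. What does the alkene do meanwhile? In the first minimum C2-C1 is 1.38 Å, at the transition state 1.44 Å. In the drawn product the carbene stays on Cu3 and the side chain on C2 keeps its groups. No bond lengths are quoted for the end, as too few were checked. The energies come last. Gas-phase electronic energy is meant, counted from the first minimum. The step has to cross a 12.6 kcal/mol barrier. The barrier is that of a single initial conformer. The second minimum sits 23.0 kcal/mol below the first, which leaves a barrier of 35.6 kcal/mol for the way back. One caution belongs with these figures: electronic energies include no zero-point energy, and a hydrogen moves in this step.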